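Let me see what I have. The reactant is `C[C:2]([N:4]=[C:1]=O)=[C:6](C)C`. C2 carries a methyl group and the isocyanate nitrogen N4. C2 is double-bonded to C6, and C6 carries two methyl groups. N4 is double-bonded to C1, and C1 is double-bonded to an oxygen. The chain that matters is C6, C2, N4, C1.

Now the product, `C[C:2]1=[N:4][C:1](=O)[C:6]1(C)C`. A ring of four atoms has closed. C6-C1 forms; that is the only new bond. C2-C6 drops to a single bond. C2-N4 rises to a double bond. N4-C1 drops to a single bond. The oxygen stays double-bonded to C1, outside the ring. C6 ends up with four carbon neighbours.

What would one expect from this alone? The forecaster reasoned that a single new bond, with no intermediate and no second event, should give a path in one stage over one transition state. The forecaster thought that the small ring with its imine and its carbonyl would be costly, and that the new bond would not pay for the lost cumulene. It reasoned that the step should therefore run uphill, so the transition state should look like the product and come late. The forecaster expected the two methyl groups on C6 to add to the cost of closing the ring. From these costs it guessed the barrier.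

Now I walk the path. I need conventions before any value. On energies: energies are given in electronic energy at B3LYP-D3(BJ)/def2-SVP in the gas phase, unless something else is named, and a barrier is counted from the minimum at the reactant end of the path. On bonding: by bond order is meant the Wiberg bond order in the IAO basis, by charge the IAO charge.

I watch the gap between C6 and C1, the one place where a bond appears. The calculation gives a point on the reactant side: at 25% of the stretch of the path in which the bonds change the electronic energy at B3LYP-D3(BJ)/def2-SVP in the gas phase is 43.4 kcal/mol above the minimum at the reactant end of the path, with C6-C1 at 2.14 Å (bond order 0.26).

Where is the top? In the calculation, the transition state lies at 40% of the stretch of the path in which the bonds change. I commit to that and ask how high it is. The calculation gives a barrier of 45.5 kcal/mol in electronic energy above the minimum at the reactant end of the path at B3LYP-D3(BJ)/def2-SVP in the gas phase. On the same geometry, the second method gives a barrier of 40.6 kcal/mol in electronic energy above the minimum at the reactant end of the path at ωB97M-V/def2-TZVP//B3LYP-D3(BJ)/def2-SVP in the gas phase. On the height: the blind forecast of 36.0 kcal/mol for the barrier in electronic energy above the minimum at the reactant end of the path at B3LYP-D3(BJ)/def2-SVP in the gas phase came out 9.5 kcal/mol too low.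

On the place of the top: the blind forecast that the transition state would be late does not hold: judged by how far the bond changes have come, the transition state is central.

I go on past the top and keep my eye on the same pair of atoms. How far has the ring closed on the product side? The calculation says that at 74% of the stretch of the path in which the bonds change the electronic energy at B3LYP-D3(BJ)/def2-SVP in the gas phase is 37.3 kcal/mol above the minimum at the reactant end of the path, with C6-C1 at 1.74 Å (bond order 0.76).

One question is left, the shape of the whole path. On that, the blind forecast that the path would run in one stage holds: the path runs in one stage.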